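The bonds to be made and broken stand in the labelled reaction `FC(F)[CH2:1][OH:4].FC(F)(F)[C:8](c1ccco1)=[O:6]>>FC(F)[CH:1]=[O:4].FC(F)(F)[C@@H:8](c1ccco1)[OH:6]`. Two bonds break, H1-C1 and O4-H4, and two form, H1-C8 and H4-O6. H1 passes from C1 to C8, and H4 passes from O4 to O6. Each hydrogen leaves one molecule and arrives on the other, and no other atom changes partners. C1 carries a difluoromethyl group; C8 carries a trifluoromethyl group and a furan ring. C1-O4 rises to a double bond and C8-O6 drops to a single bond. Read off the structures, `OCC(F)F` gives up both hydrogens and `O=C(c1ccco1)C(F)(F)F` takes them up, and the two leave as `O=CC(F)F` and `O[C@H](c1ccco1)C(F)(F)F`.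

As drawn, from left to right, this step is an uncatalysed transfer of two hydrogens from an alcohol to a carbonyl group.

How high is the climb that carries both hydrogens across? From where is that climb counted, from the two molecules apart or from the complex they form? And how far does the number move when the same structures meet other levels of theory, or a solvent?

One convention comes in here: what follows is electronic energy at ωB97M-V/def2-TZVP on geometries from B3LYP-D3(BJ)/def2-SVP in the gas phase, with each barrier counted from the separated molecules, wherever nothing else is named. The two hydrogens cross a barrier of 33.7 kcal/mol above the separated molecules, in electronic energy at ωB97M-V/def2-TZVP//B3LYP-D3(BJ)/def2-SVP in the gas phase.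

The two molecules can also meet and form a complex, and that minimum is a starting point of its own. Seen from this complex, the hydrogens face a barrier of 39.6 kcal/mol above the complex of the two partners, in electronic energy at ωB97M-V/def2-TZVP//B3LYP-D3(BJ)/def2-SVP in the gas phase. How far apart do the two zeros lie at the level of the geometries? Counted from the complex of the two partners the barrier in electronic energy at B3LYP-D3(BJ)/def2-SVP in the gas phase is 10.7 kcal/mol higher than counted from the separated molecules. One caution: in a basis of this size each partner borrows the other's basis functions once the two are close, which lowers the complex and the transition state by a few kcal/mol against the separated molecules (basis-set superposition).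

Now the same geometries at other levels. What does each one give? One set of structures, the saddle point and the minima on both sides as optimised at B3LYP-D3(BJ)/def2-SVP, gives a barrier in electronic energy above the separated molecules in the gas phase of 24.2 kcal/mol at B3LYP-D3(BJ)/def2-SVP, 33.1 kcal/mol at M06-2X/def2-TZVP, 33.5 kcal/mol at ωB97X-D/6-311+G(d,p), 28.0 kcal/mol at ωB97X-D/def2-SVP and 33.7 kcal/mol at ωB97M-V/def2-TZVP. One shift at a time, set against B3LYP-D3(BJ)/def2-SVP, M06-2X/def2-TZVP//B3LYP-D3(BJ)/def2-SVP raises the barrier, counted from the separated molecules, by 8.9 kcal/mol; both barriers are in electronic energy in the gas phase. Next, set against B3LYP-D3(BJ)/def2-SVP, ωB97X-D/6-311+G(d,p)//B3LYP-D3(BJ)/def2-SVP raises the barrier, counted from the separated molecules, by 9.3 kcal/mol; both barriers are in electronic energy in the gas phase. And set against B3LYP-D3(BJ)/def2-SVP, ωB97X-D/def2-SVP//B3LYP-D3(BJ)/def2-SVP raises the barrier, counted from the separated molecules, by 3.8 kcal/mol; both barriers are in electronic energy in the gas phase.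

Does a surrounding solvent move the saddle point? For the first solvent, the barrier, counted from the separated molecules, rises by 3.3 kcal/mol on the way from the gas phase into a conductor-like polarizable continuum model of acetonitrile, at B3LYP-D3(BJ)/def2-SVP, in electronic energy, and the barrier, counted from the separated molecules, rises by 2.5 kcal/mol on the way from the gas phase into the SMD (solvation model based on density) continuum model of acetonitrile, at B3LYP-D3(BJ)/def2-SVP, in electronic energy. For the second, the barrier, counted from the separated molecules, rises by 1.9 kcal/mol on the way from the gas phase into a conductor-like polarizable continuum model of toluene, at B3LYP-D3(BJ)/def2-SVP, in electronic energy, and the barrier, counted from the separated molecules, rises by 1.5 kcal/mol on the way from the gas phase into the SMD (solvation model based on density) continuum model of toluene, at B3LYP-D3(BJ)/def2-SVP, in electronic energy.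

Where does the step lead? The path ends with a 5.2 kcal/mol reaction energy between the minima at the two ends of the path, in electronic energy at ωB97M-V/def2-TZVP//B3LYP-D3(BJ)/def2-SVP in the gas phase. The same path carries an 8.9 kcal/mol reaction energy between the minima at the two ends of the path, in electronic energy at B3LYP-D3(BJ)/def2-SVP in the gas phase.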